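Notes on the bromodiene and aldehyde pair. Start with the drawing: `Br[C:9]([CH:5]=[CH2:4])=[CH2:3].Brc1ccc(C[CH:6]=[O:8])cc1>>Brc1ccc(C[C@H:6]2[CH2:3][C:9](Br)=[CH:5][CH2:4][O:8]2)cc1`. The diene `[CH2:4]=[CH:5][C:9](=[CH2:3])Br` has bromine on C9, and its two ends are C3 and C4. The aldehyde `[O:8]=[CH:6]Cc1ccc(Br)cc1` brings C6 and O8. C3-C6 and C4-O8 form, C6-O8 drops to a single bond, C3-C9 and C5-C4 drop to single bonds, and C9-C5 rises to a double bond. The product has a six-membered ring holding one oxygen, with bromine still on C9.

The benzyl member keeps the diene and swaps the aldehyde for `[O:8]=[CH:6]CCc1ccccc1`. Where does the change sit? C6 carries a methylene in both aldehydes, and that carbon neither gains nor loses a bond. In the 4-bromophenyl member a para-brominated ring stands directly on that methylene. In the benzyl member a second methylene comes between it and a plain phenyl ring. The change lies off the reacting atoms, beyond the atom next to C6. Both transition states are endo, with the reacting atoms in a ring of six atoms.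

The forecaster reasoned that an aryl ring on the carbon next to C6 would withdraw electron density by induction. The forecaster expected the para bromine to add to that pull. The carbonyl of the 4-bromophenyl member should then be the more electrophilic, and that should help an aldehyde acting as the electron-poor partner. The forecaster pictured contact between the diene and the aryl ring of the 4-bromophenyl member in the endo arrangement. The ring of the benzyl member could reach the diene as well, but it was thought to give less in return. The forecaster judged that neither effect would be large. Both should point the same way, with the 4-bromophenyl member expected to have the lower barrier.

The setting, unless another is named: electronic energy, ωB97M-V/def2-TZVP//B3LYP-D3(BJ)/def2-SVP, the gas phase, with a barrier measured from the separated molecules. The blind forecast that the 4-bromophenyl member would have the lower barrier holds: the barrier in electronic energy above the separated molecules at ωB97M-V/def2-TZVP//B3LYP-D3(BJ)/def2-SVP in the gas phase for the benzyl member, 25.2 kcal/mol, is higher than that for the 4-bromophenyl member, 23.4 kcal/mol. On the size of the gap, the blind forecast of 1.5 kcal/mol for the gap by which the 4-bromophenyl member would lie below the other, both barriers taken in electronic energy above the separated molecules at ωB97M-V/def2-TZVP//B3LYP-D3(BJ)/def2-SVP in the gas phase, came out 0.3 kcal/mol too small, which counts as a hit. In the calculation, the barrier in electronic energy above the separated molecules at ωB97M-V/def2-TZVP//B3LYP-D3(BJ)/def2-SVP in the gas phase of the 4-bromophenyl member lies 1.8 kcal/mol below that of the benzyl member.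

Now each transition state. The charges are IAO charges and the bond orders are of Wiberg's kind, in the IAO basis, at B3LYP-D3(BJ)/def2-SVP. The changed group stands beyond C6. The bonds to ask about are C3-C6, which closes on C6, and then C4-O8, which closes on the oxygen of the same carbonyl. For these two bonds and their end atoms, the two members are about the same in the C3-C6 distance, the C4-O8 distance, the charge on C3, the charge on C4, the charge on C6 and the charge on O8, all at the transition state. The transition state is central in both members.

Where does the step end? The reaction energy in electronic energy between the separate, relaxed molecules of the two sides at ωB97M-V/def2-TZVP//B3LYP-D3(BJ)/def2-SVP in the gas phase for the benzyl member, -30.0 kcal/mol, and that for the 4-bromophenyl member, -30.2 kcal/mol, are about the same.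

A final pair of barriers: the barrier in electronic energy above the separated molecules at B3LYP-D3(BJ)/def2-SVP in the gas phase for the 4-bromophenyl member, 17.2 kcal/mol, is lower than that for the benzyl member, 19.3 kcal/mol.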